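`C[N:3]([C:1](c1ccncc1)=[O:2])[SiH:4](C)C>>C/[N:3]=[C:1](\c1ccncc1)[O:2][SiH:4](C)C`

`C[N:3]([CH:1]=[O:2])[SiH:4](C)C>>C/[N:3]=[CH:1]/[O:2][SiH:4](C)C`

Read from left to right, both reactions drawn here are of one class: each is a 1,3-shift of a silyl group from nitrogen to oxygen.

Only one group differs between the two structures: the 4-pyridyl member carries a 4-pyridyl ring on C1, and the hydrogen member carries a hydrogen atom there. Each starting molecule is an amide. C1 is its carbonyl carbon, double-bonded to O2 and single-bonded to N3. N3 bears a methyl group and Si4, and Si4 bears two methyl groups and a hydrogen atom. The hydrogen member starts from a formamide, and the 4-pyridyl member starts from the amide with the ring in that position. In both reactions, Si4-O2 forms and Si4-N3 breaks. N3-C1 rises to a double bond, and C1-O2 drops to a single bond. The changed group stands directly on C1, which stays bonded to both N3 and O2 from start to finish and has no bond to Si4 at either end. The bond between C1 and the changed group stays intact. In the ring, the nitrogen atom stands opposite the carbon attached to C1. Each product is a silyl imidate: C1 bears the unchanged group, a double bond to the methyl-bearing N3, and a single bond to O2, which holds the dimethylsilyl group.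

A gap is called only where it is larger than 1.0 kcal/mol; the two barriers have the same kind of zero: the reactant at its lowest located minimum; no structure is optimised anew for the other kind of energy: geometries and harmonic frequencies are those of B3LYP-D3(BJ)/def2-SVP; the level and the medium stay the same throughout: B3LYP-D3(BJ)/def2-SVP, in the gas phase; 298.15 K and 1 atm, ideal gas, are the conditions of the free energies.

In electronic energy the barrier is 14.9 kcal/mol for the 4-pyridyl member and 20.0 kcal/mol for the hydrogen member: the 4-pyridyl member has the lower barrier, by 5.1 kcal/mol.

The 4-pyridyl member comes to a barrier of 15.1 kcal/mol in free energy, the hydrogen member to one of 20.2 kcal/mol: the two lie 5.1 kcal/mol apart, and the 4-pyridyl member has the lower barrier.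

Between electronic energy and free energy the two barriers move by +0.2 kcal/mol (the 4-pyridyl member) and +0.2 kcal/mol (the hydrogen member): taken as the hydrogen member's barrier less the 4-pyridyl member's, the gap is +5.1 kcal/mol before the change and after, the same to the tenth.

For the 236 pairs counted in this class, which 163 reactions make up, the same change of the kind of energy moves a barrier by 0.6 kcal/mol in the median and a pair's gap by 0.5 kcal/mol, sizes without sign; eight of ten gaps move by 1.2 kcal/mol or less; the order that is called in electronic energy, in 158 pairs, stands in free energy in 127, is turned round in 2 and is too close to call in 29; this pair is one of those counted.

Should a further pair of this class come up, take the gap in electronic energy as the estimate of the gap in free energy, usually to within 1.2 kcal/mol; a single barrier moves further, though by less than twice as much: 0.6 kcal/mol in the median against 0.5 kcal/mol; what is counted is what the change of the kind of energy does to a pair's gap, not the error of the harmonic treatment.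

Worked on this pair: a move of 0.0 kcal/mol, within the allowance of 1.2 kcal/mol; the pair's order holds: the 4-pyridyl member has the lower barrier in electronic energy and in free energy.

How often such an estimate holds was counted on some computed cases of the class; for further cases it may hold less often.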